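Consider the rearrangement `C/[N:8]=[N:4]/[NH:9][CH:7](C)O>>[H]/[N:9]=[N:4]/[N:8](C)[CH:7](C)O`, in which a carbon group changes its place on a chain of three nitrogen atoms. How high is the barrier, and which of the two changing bonds to carbon is further along at the transition state? The convention for the answer is this: barriers are counted from the reactant as the data set optimised it on its own; unless something else is named they are given in electronic energy, in the gas phase, at B3LYP-D3/TZVP. Bond orders and charges are ours, at B3LYP-D3(BJ)/def2-SVP on the geometries of the RGD1 data set; the energies are that set's own, at B3LYP-D3/TZVP; the set assigned the saddle point to this reaction with a trained classifier, and it reports no path followed from it at a DFT level.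

The solution begins with the drawn structures. In the reactant, C7 carries a methyl group, a hydroxyl group and a hydrogen, and it is bonded to N9, which also bears a hydrogen. N9 is joined by a single bond to N4, and N4 by a double bond to N8, the nitrogen with the methyl group. In the product, C7 sits on N8 with its substituents unchanged, and N9 keeps its hydrogen. Hence C7-N8 forms and C7-N9 breaks. N4-N8 drops to a single bond, and N9-N4 rises to a double bond. The four reacting atoms C7, N9, N4 and N8 close a ring of four atoms at the transition state.

What kind of transition state is this, and what does it cost? The forecaster reasoned that a shift of carbon between the two outer atoms of a three-atom unit is intrinsically costly, because the migrating carbon could not overlap well with both nitrogens at once. It thought that the hydroxyl oxygen and the methyl group on C7 would support partial positive character on that carbon, while the nitrogen chain would take up the negative counterpart. The forecaster argued that the gas phase would offer nothing to support such a separation of charge, so that the barrier should stay high all the same.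

The calculation gives a barrier in electronic energy at B3LYP-D3/TZVP in the gas phase (above the reactant as the data set optimised it on its own) that comes to 59.0 kcal/mol. On the barrier: the blind forecast of 38.0 kcal/mol for the barrier in electronic energy at B3LYP-D3/TZVP in the gas phase (above the reactant as the data set optimised it on its own) came out 21.0 kcal/mol too low. The two sides are set against each other by a reaction energy of 3.8 kcal/mol in electronic energy at B3LYP-D3/TZVP in the gas phase (between the molecules of the two sides, each as the data set optimised it on its own). For the back reaction the calculation gives a reverse barrier of 55.2 kcal/mol in electronic energy at B3LYP-D3/TZVP in the gas phase (above the product as the data set optimised it on its own).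

The next question is where C7 stands between the two nitrogens. The forecaster expected two long partial bonds of almost equal length. It reasoned that the doubly alkylated nitrogen of the product would place C7 slightly nearer N9, so the forming bond should be the longer of the two by a small margin.

For the geometry of the saddle point the calculation says that C7-N8 at the transition state, 2.35 Å, is shorter than C7-N9, 2.54 Å. The forecaster's guess that the forming bond would be the longer of the two did not hold. On the forming bond: the blind forecast of 2.12 Å for C7-N8 at the transition state came out 0.23 Å too short. On the breaking bond: the forecast of 2.06 Å for C7-N9 came out 0.48 Å too short.

How far has each bond changed? A word on definitions comes here: bond orders are Wiberg bond orders in the IAO basis and charges are IAO charges, at B3LYP-D3(BJ)/def2-SVP on the data set's geometries. The saddle point shows C7-N8 with a bond order of 0.31 at the transition state and C7-N9 with a bond order of 0.20. Within the nitrogen chain the calculation gives N9-N4 with a bond order of 1.58 and N4-N8 with a bond order of 1.43. As shares of the whole change: C7-N8 stands at 32% of its change in bond order, and C7-N9 stands at 80% of its change in bond order. The question of polarisation is addressed by the charges, for which the calculation gives C7 with a charge of 0.21 e, N9 with a charge of -0.42 e and N8 with a charge of -0.30 e.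

Answer: a barrier of 59.0 kcal/mol in electronic energy at B3LYP-D3/TZVP in the gas phase (above the reactant as the data set optimised it on its own); C7-N9 further along than C7-N8 at the transition state.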